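I start with the bonds to be broken and made, and I read them off this drawing: `COCC[N:1]1[C:2](=O)[N:3](CCOC)[C:7]1=O>>COCC[N:1]=[C:2]=O.COCC[N:3]=[C:7]=O`. Two bonds break: N1-C7 and C2-N3. No new pair of atoms becomes bonded. N1-C2 rises to a double bond. N3-C7 rises to a double bond. That is everything the drawing asks for. Now I check the ring. It has four atoms: N1, C2, N3 and C7. Each of the two carbons carries its oxygen. Each of the two nitrogens carries a methoxyethyl chain, and the chains stay untouched. N1 leaves with C2. N3 leaves with C7. Both product molecules are the same compound, `COCCN=C=O`.

The step drawn here, read from left to right, is an uncatalysed gas-phase cycloreversion of an isocyanate dimer (a 1,3-diazetidine-2,4-dione).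

I fix the setting now. The saddle point and the minima on both sides were optimised at B3LYP-D3(BJ)/def2-SVP. Every other level here is a single point on those geometries. Three questions stand open. How high is the saddle point? What is the step worth between its two sides? How far apart do the numbers lie from level to level?

What follows is electronic energy at B3LYP-D3(BJ)/def2-SVP in the gas phase wherever nothing else is named, with each barrier counted from the reactant at its lowest located minimum. I begin at the geometry's own level. The climb to the saddle point comes out as a barrier of 38.9 kcal/mol in electronic energy above the reactant at its lowest located minimum at B3LYP-D3(BJ)/def2-SVP in the gas phase. From ring to products, the calculation finds a reaction energy in electronic energy between the separate, relaxed molecules of the two sides at B3LYP-D3(BJ)/def2-SVP in the gas phase that comes to 17.0 kcal/mol.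

Next I take away the dispersion term and keep the basis set. This single point gives a barrier of 37.2 kcal/mol in electronic energy above the reactant at its lowest located minimum at B3LYP/def2-SVP//B3LYP-D3(BJ)/def2-SVP in the gas phase. Across the step it has a reaction energy in electronic energy between the separate, relaxed molecules of the two sides at B3LYP/def2-SVP//B3LYP-D3(BJ)/def2-SVP in the gas phase that comes to 8.8 kcal/mol. At B3LYP-D3(BJ)/def2-SVP, in electronic energy, the D3(BJ) dispersion term raises the barrier, counted from the reactant at its lowest located minimum, by 1.7 kcal/mol.

One more change. I put the dispersion term back and swap the basis set. The next single point yields a barrier of 36.9 kcal/mol in electronic energy above the reactant at its lowest located minimum at B3LYP-D3(BJ)/6-31G(d)//B3LYP-D3(BJ)/def2-SVP in the gas phase. Across the step it has a reaction energy in electronic energy between the separate, relaxed molecules of the two sides at B3LYP-D3(BJ)/6-31G(d)//B3LYP-D3(BJ)/def2-SVP in the gas phase that comes to 15.6 kcal/mol. In electronic energy in the gas phase, the change from B3LYP-D3(BJ)/def2-SVP to B3LYP-D3(BJ)/6-31G(d)//B3LYP-D3(BJ)/def2-SVP lowers the barrier, counted from the reactant at its lowest located minimum, by 2.0 kcal/mol.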